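For the step `C[N+:3](C)(C)[N-:7][C:1](=[O:6])[C:4]1(C=O)CC1>>C[N:3](C)C.O=C[C:4]1([N:7]=[C:1]=[O:6])CC1`, how high is the barrier, and how far does that number differ from one level of theory to another?

C4-N7 has to form, while C4-C1 and N7-N3 have to break. C1-N7, a single bond on the left, rises to a double bond on the right. In the reactant, N3 carries three methyl groups and a positive formal charge, and the N7 bonded to it carries a negative formal charge. C1 is the carbonyl carbon, bonded to O6, N7 and C4. C4 is a member of a three-membered ring of carbon atoms and also bears an aldehyde group. The right side holds two molecules, both without formal charges: the amine `C[N:3](C)C`, which keeps N3 and its three methyl groups, and `[O:6]=[C:1]=[N:7][C:4]1(C=O)CC1`, in which C4 is bonded to N7 and C1 has N7 and O6 as its only neighbours. The ring and the aldehyde group appear on both sides as drawn. C4 exchanges C1 for N7 as its partner, and N7 gives up N3 in the same step.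

The step drawn here, read from left to right, is a Curtius-type rearrangement of an N-acyl aminimide, the carbon group passing from the acyl carbon to nitrogen as the tertiary amine leaves.

The saddle point and the minima on both sides were optimised at B3LYP-D3(BJ)/def2-SVP in the gas phase, and every other level named below is a single point on those geometries. What barrier belongs to this saddle point at the level of the geometry? What barrier does each other level assign to it? And what reaction energy comes with each level?

Energies are given in electronic energy at B3LYP-D3(BJ)/def2-SVP in the gas phase and a barrier is counted from the reactant at its lowest located minimum, unless something else is named. The starting figure for this step is a 37.8 kcal/mol barrier above the reactant at its lowest located minimum, in electronic energy at B3LYP-D3(BJ)/def2-SVP in the gas phase. Moving on by one basis set, the calculation gives a 34.6 kcal/mol barrier above the reactant at its lowest located minimum, in electronic energy at B3LYP-D3(BJ)/def2-TZVP//B3LYP-D3(BJ)/def2-SVP in the gas phase. The next functional in the series assigns the saddle point a 39.0 kcal/mol barrier above the reactant at its lowest located minimum, in electronic energy at PBE0-D3(BJ)/def2-TZVP//B3LYP-D3(BJ)/def2-SVP in the gas phase. The series closes with a 41.3 kcal/mol barrier above the reactant at its lowest located minimum, in electronic energy at ωB97M-V/def2-TZVP//B3LYP-D3(BJ)/def2-SVP in the gas phase.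

Now the reaction energies, in the same order of levels. The series opens with a reaction energy that comes to -15.0 kcal/mol between the separate, relaxed molecules of the two sides, in electronic energy at B3LYP-D3(BJ)/def2-SVP in the gas phase. The second entry is a reaction energy that comes to -17.4 kcal/mol between the separate, relaxed molecules of the two sides, in electronic energy at B3LYP-D3(BJ)/def2-TZVP//B3LYP-D3(BJ)/def2-SVP in the gas phase. Third stands a reaction energy that comes to -13.8 kcal/mol between the separate, relaxed molecules of the two sides, in electronic energy at PBE0-D3(BJ)/def2-TZVP//B3LYP-D3(BJ)/def2-SVP in the gas phase. The fourth entry is a reaction energy that comes to -12.3 kcal/mol between the separate, relaxed molecules of the two sides, in electronic energy at ωB97M-V/def2-TZVP//B3LYP-D3(BJ)/def2-SVP in the gas phase.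

How far does each barrier lie from the figure at the level of the geometry? Taking the levels in the same order once more, going from B3LYP-D3(BJ)/def2-SVP to B3LYP-D3(BJ)/def2-TZVP//B3LYP-D3(BJ)/def2-SVP, in electronic energy in the gas phase, lowers the barrier, counted from the reactant at its lowest located minimum, by 3.2 kcal/mol. For the next level in the series, going from B3LYP-D3(BJ)/def2-SVP to PBE0-D3(BJ)/def2-TZVP//B3LYP-D3(BJ)/def2-SVP, in electronic energy in the gas phase, raises the barrier, counted from the reactant at its lowest located minimum, by 1.2 kcal/mol. Finally, going from B3LYP-D3(BJ)/def2-SVP to ωB97M-V/def2-TZVP//B3LYP-D3(BJ)/def2-SVP, in electronic energy in the gas phase, raises the barrier, counted from the reactant at its lowest located minimum, by 3.5 kcal/mol.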